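The bonds to be made and broken are read from the labelled drawing, `CO[C:9](=[CH2:5])[N-:7][N+:2]#[C:1]C>>CO[C:9]1=[N:7][N:2]=[C:1](C)[CH2:5]1`. C1-C5 is the one new bond, and no bond breaks as drawn. The other bonds change in place: N7-C9 rises to a double bond, and C9-C5 drops to a single bond. C1-N2 is drawn triple on the left and double on the right. On the left, the atoms C5, C9, N7, N2 and C1 form an open chain, with the methoxy group on C9 and the methyl group on C1. N7 bears the negative formal charge and N2 the positive one, and on the right both charges are gone. The two chain ends, C5 and C1, have to meet, so a five-membered ring closes, and the product is `COC1=NN=C(C)C1`.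

The step drawn here, read from left to right, is a 1,5-electrocyclisation of an N-vinyl nitrile imine.

The saddle point and the minima on both sides were optimised at B3LYP-D3(BJ)/def2-SVP, and each other level named below is a single point on those geometries. Two questions stand open. How high is the barrier to closing the chain? And how far does that number differ from one level to the next?

Energies are given in electronic energy at B3LYP-D3(BJ)/def2-SVP in the gas phase, unless something else is named, and a barrier is counted from the reactant at its lowest located minimum. In the calculation, the shifts come level by level, each counted from the geometry's own level. The dispersion term has a shift of its own: at B3LYP-D3(BJ)/def2-SVP, in electronic energy, the D3(BJ) dispersion term lowers the barrier, counted from the reactant at its lowest located minimum, by 1.3 kcal/mol. A change of basis set alone is the next case: in electronic energy in the gas phase, the change from B3LYP-D3(BJ)/def2-SVP to B3LYP-D3(BJ)/6-31G(d)//B3LYP-D3(BJ)/def2-SVP lowers the barrier, counted from the reactant at its lowest located minimum, by 1.9 kcal/mol. A different density functional enters with the next level, and the basis set differs there too: in electronic energy in the gas phase, the change from B3LYP-D3(BJ)/def2-SVP to M06-2X/6-31G(d)//B3LYP-D3(BJ)/def2-SVP moves the barrier, counted from the reactant at its lowest located minimum, by 0.1 kcal/mol, which counts as about the same. The remaining level brings another density functional and another basis set: in electronic energy in the gas phase, the change from B3LYP-D3(BJ)/def2-SVP to PBE0-D3(BJ)/def2-TZVP//B3LYP-D3(BJ)/def2-SVP lowers the barrier, counted from the reactant at its lowest located minimum, by 1.1 kcal/mol.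

What, then, are the barriers themselves? With the saddle point and the minima on both sides kept as optimised at B3LYP-D3(BJ)/def2-SVP, the barrier in electronic energy above the reactant at its lowest located minimum in the gas phase comes to 15.6 kcal/mol at B3LYP-D3(BJ)/def2-SVP, 16.9 kcal/mol at B3LYP/def2-SVP, 13.7 kcal/mol at B3LYP-D3(BJ)/6-31G(d), 15.5 kcal/mol at M06-2X/6-31G(d) and 14.5 kcal/mol at PBE0-D3(BJ)/def2-TZVP.

The other end of the path is the closed ring. Where does it stand against the open chain, level by level? The geometry's own level yields a reaction energy of -43.3 kcal/mol in electronic energy between the separate, relaxed molecules of the two sides at B3LYP-D3(BJ)/def2-SVP in the gas phase. Beside it stands a reaction energy of -42.1 kcal/mol in electronic energy between the separate, relaxed molecules of the two sides at B3LYP/def2-SVP//B3LYP-D3(BJ)/def2-SVP in the gas phase. The change of basis set brings a reaction energy of -48.2 kcal/mol in electronic energy between the separate, relaxed molecules of the two sides at B3LYP-D3(BJ)/6-31G(d)//B3LYP-D3(BJ)/def2-SVP in the gas phase. Then comes a reaction energy of -53.0 kcal/mol in electronic energy between the separate, relaxed molecules of the two sides at M06-2X/6-31G(d)//B3LYP-D3(BJ)/def2-SVP in the gas phase. The series closes with a reaction energy of -49.8 kcal/mol in electronic energy between the separate, relaxed molecules of the two sides at PBE0-D3(BJ)/def2-TZVP//B3LYP-D3(BJ)/def2-SVP in the gas phase.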